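You asked: what separates the chair route from the boat route when `C=C(Cl)COC(=C)OC` rearranges to `C=C(Cl)CCC(=O)OC`?

Let us start with the drawing, before any energy comes in. Here is the change with its reacting atoms labelled: `CO[C:8]([O:6][CH2:3][C:5](Cl)=[CH2:9])=[CH2:2]>>CO[C:8](=[O:6])[CH2:2][CH2:9][C:5](Cl)=[CH2:3]`. C8 carries the methoxy group. It also carries O6, and a double bond joins it to C2, a methylene end. On the far side of O6 stands C3, another methylene, and C3 is joined to C5. C5 bears the chlorine atom and a double bond to C9, the second methylene end. The methoxy group and the chlorine atom therefore sit on C8 and C5, the middle atoms of two three-atom units: C2, C8 and O6 in one, C3, C5 and C9 in the other. The end atoms C2, C3 and C9 bear hydrogens alone.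

Now read across the arrow. C2-C9 forms, joining the two methylene ends. O6-C3 breaks. C8-O6 rises to a double bond, and C3-C5 rises to a double bond as well. C2-C8 drops to a single bond, and C5-C9 drops to a single bond. The methoxy group, C8 and O6 end up as the ester group of the product, and the chlorine atom stays on C5.

Where is the fork, then? Both paths make and break exactly these bonds, and both run from the same reactant to the same product. They differ by name: in each transition state the reacting atoms form a ring of six atoms, and that ring is a chair on one path and a boat on the other.

What should one expect from the structures alone? The forecaster pictured the two three-atom units staggered in the chair and eclipsed in the boat. The forecaster reasoned that the boat would push the two units into contact. The forecaster argued that nothing would force a boat, with no ring to lock the chain. The forecaster expected that the chair path would have the lower barrier. The forecaster expected the bare end atoms C2, C3 and C9 to reduce that gap somewhat, and it guessed a figure for the gap.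

Unless something else is named, an energy here is an electronic energy at ωB97M-V/def2-TZVP on geometries from B3LYP-D3(BJ)/def2-SVP in the gas phase, and a barrier is counted from the reactant at its lowest located minimum. Turning to the two barriers, the blind forecast that the chair path would have the lower barrier holds: the barrier in electronic energy above the reactant at its lowest located minimum at ωB97M-V/def2-TZVP//B3LYP-D3(BJ)/def2-SVP in the gas phase on the chair path, 25.4 kcal/mol, is lower than that on the boat path, 28.7 kcal/mol. The blind forecast of 5.0 kcal/mol for the gap by which the chair path would lie below the other, both barriers taken in electronic energy above the reactant at its lowest located minimum at ωB97M-V/def2-TZVP//B3LYP-D3(BJ)/def2-SVP in the gas phase, came out 1.7 kcal/mol too large, which counts as a hit. Setting the two paths side by side, the chair path is favoured over the boat path, of the paths computed, and the barrier in electronic energy above the reactant at its lowest located minimum at ωB97M-V/def2-TZVP//B3LYP-D3(BJ)/def2-SVP in the gas phase of the chair path lies 3.3 kcal/mol below that of the boat path.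

Now follow each path to its transition state. What do the changing bonds look like there? The optimised chair structure has 2.36 Å for C2-C9 and 1.79 Å for O6-C3 at the chair transition state. The optimised boat structure has 2.41 Å for C2-C9 and 1.80 Å for O6-C3 at the boat transition state. For the forming bond, C2-C9 at the chair transition state, 2.36 Å, is shorter than that bond at the boat transition state, 2.41 Å.

How far have the bonds come at these two points? Bond orders are Wiberg bond orders in the IAO basis, at B3LYP-D3(BJ)/def2-SVP. With that scale in hand, the two paths are about the same in the O6-C3 distance, the share of its change in bond order that C2-C9 has made and the share of its change in bond order that O6-C3 has made, all at the transition state. Placing the saddle points along the reaction, the transition state is early in both paths.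

What about the two ends of the reaction? Both paths join the same reactant to the same product. The reaction energy in electronic energy between the separate, relaxed molecules of the two sides at ωB97M-V/def2-TZVP//B3LYP-D3(BJ)/def2-SVP in the gas phase on the boat path, -37.6 kcal/mol, and that on the chair path, -37.6 kcal/mol, are about the same.

Last comes a second pair of barriers, from the method that supplied the geometries: the barrier in electronic energy above the reactant at its lowest located minimum at B3LYP-D3(BJ)/def2-SVP in the gas phase on the boat path, 23.0 kcal/mol, is higher than that on the chair path, 21.3 kcal/mol.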